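The bonds that have to be made and broken are named by the labels of `C=[C:9]([N:7](CN)[NH2:6])[CH2:2]O>>[H]/[N:6]=[N+:7](\CN)[C-:9]=C.O[CH3:2]`: C2-H6, C2-C9 and N6-H6, with N7-N6 as the fourth bond that changes. What changes in this step is this: a carbon-hydrogen bond forms, a carbon-carbon bond breaks, a hydrogen-nitrogen bond breaks and a nitrogen-nitrogen single bond becomes a double bond; the class of this step holds steps that start from one molecule, taken from a public data set and computed anew, that share one pattern of such changes with it. Membership goes by the changing bonds and by which of them share an atom, not by what else the molecule bears; the largest member has 10 non-hydrogen atoms. The reactant, `C=[C:9]([CH2:2]O)[N:7]([NH2:6])CN`, is one open-chain molecule with no ring. C9 is an alkene carbon: it carries a terminal methylene group through its double bond, the hydroxymethyl carbon C2 and the nitrogen N7. N7 is a tertiary nitrogen bearing C9, an aminomethyl group and N6. N6 is a terminal amino nitrogen, and H6 is one of its two hydrogens. The atoms C2 and N6 are linked through C9 and N7. H6 passes from N6 to C2: C2-H6 forms, N6-H6 breaks and C2-C9 breaks in the same step, and N7-N6 rises to a double bond. Two molecules result. One is `[CH3:2]O`, in which C2 bears the oxygen and three hydrogens, the former H6 among them. The other is `[H]/[N:6]=[N+:7](/[C-:9]=C)CN`: N6 bears one hydrogen, N7 carries a formal positive charge, and C9, now bonded to N7 and the methylene carbon, carries a formal negative charge. Counted from the minimum at the reactant end of the path: electronic energies, gas phase, geometries from B3LYP-D3(BJ)/def2-SVP throughout. This step's barrier is 83.8 kcal/mol at B3LYP/def2-SVP and 84.2 kcal/mol at B3LYP-D3(BJ)/def2-SVP: it moves by +0.4 kcal/mol. Over 57 steps of the class, computed alike, that change has a median of -0.4 kcal/mol; its middle eight tenths run from -0.9 kcal/mol to +0.3 kcal/mol: this step lies over the upper end of that span. A small median move, -0.4 kcal/mol: the allowance is what to mind; for a next step of this class computed alike, add the class's median to its barrier at B3LYP/def2-SVP and allow 0.7 kcal/mol either way for the barrier at B3LYP-D3(BJ)/def2-SVP: in the class itself that held for eight of ten or more of the steps. If nothing is added, this step's barrier at B3LYP/def2-SVP is 0.4 kcal/mol off the one at B3LYP-D3(BJ)/def2-SVP; once the median is added the distance is 0.8 kcal/mol (the sum: 83.4 kcal/mol): outside the allowance; on this step the median added makes the miss larger, not smaller. The 57 steps counted include this step.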